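What does "the barrier" of the step `CO[C:9](=O)[C@@:7]1(C)[CH:8]=[CH:6][CH:5]=[C:2]1CC#N>>CO[C:9](=O)[C@@:2]1(CC#N)[C:7](C)=[CH:8][CH:6]=[CH:5]1` mean, when one saddle point can be quoted as several numbers?

The bonds to account for are C9-C2, which forms, and C9-C7, which breaks. Both structures hold a five-membered carbon ring. In the reactant the ester carbon C9 is bound to C7, which also carries the methyl group, and C2, the ring neighbour of C7, carries the cyanomethyl group. In the product C9 is bound to C2, and the methyl group stays on C7. Around the ring, C7-C8 and C5-C6 rise to double bonds, and C2-C5 and C6-C8 drop to single bonds. As drawn, from left to right, this step is a [1,5]-sigmatropic shift of an acyl group around a cyclopentadiene ring.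

Two questions stay open. How high does the saddle point lie above the reactant? And how far does that height depend on the level used for the energy on a fixed geometry?

The height needs a convention: energies are given in electronic energy at ωB97M-V/def2-TZVP//B3LYP-D3(BJ)/def2-SVP in the gas phase, unless something else is named, and a barrier is counted from the reactant at its lowest located minimum. With that convention the calculation arrives at a 33.9 kcal/mol barrier in electronic energy above the reactant at its lowest located minimum at ωB97M-V/def2-TZVP//B3LYP-D3(BJ)/def2-SVP in the gas phase.

Now the structures stay fixed and only the energy method is exchanged. With the saddle point and the minima on both sides kept as optimised at B3LYP-D3(BJ)/def2-SVP, the barrier in electronic energy above the reactant at its lowest located minimum in the gas phase comes to 31.1 kcal/mol at B3LYP-D3(BJ)/def2-SVP, 31.6 kcal/mol at B3LYP-D3(BJ)/6-31G(d), 32.3 kcal/mol at M06-2X/6-311+G(d,p), 32.9 kcal/mol at ωB97X-D/def2-SVP and 33.9 kcal/mol at ωB97M-V/def2-TZVP.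

Three of these levels can also be set against the level of the geometry itself. How large is each shift? In the first comparison, going from B3LYP-D3(BJ)/def2-SVP to B3LYP-D3(BJ)/6-31G(d)//B3LYP-D3(BJ)/def2-SVP, in electronic energy in the gas phase, moves the barrier, counted from the reactant at its lowest located minimum, by 0.5 kcal/mol, which counts as about the same. In the second, going from B3LYP-D3(BJ)/def2-SVP to M06-2X/6-311+G(d,p)//B3LYP-D3(BJ)/def2-SVP, in electronic energy in the gas phase, raises the barrier, counted from the reactant at its lowest located minimum, by 1.2 kcal/mol. In the third, going from B3LYP-D3(BJ)/def2-SVP to ωB97X-D/def2-SVP//B3LYP-D3(BJ)/def2-SVP, in electronic energy in the gas phase, raises the barrier, counted from the reactant at its lowest located minimum, by 1.7 kcal/mol.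

Where does the step lead? Past the saddle point lies the product, the isomer with the ester group on C2. How does its energy compare with that of the reactant? The step has a -0.2 kcal/mol reaction energy in electronic energy between the minima at the two ends of the path at B3LYP-D3(BJ)/def2-SVP in the gas phase. It also has a -0.5 kcal/mol reaction energy in electronic energy between the minima at the two ends of the path at ωB97M-V/def2-TZVP//B3LYP-D3(BJ)/def2-SVP in the gas phase.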